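Question: for the step `C/C=[C:8](\[O:3]C)[CH:6]=[CH2:1]>>CC=[C:8]=[CH:6][CH2:1][O:3]C`, what separates its barrier between two kinds of calculation, where does the step stand among its class, and what is to be allowed for on a next step of that class?

C1-O3 has to be made and O3-C8 has to be broken. The steps classed with this one are steps that start from one molecule, taken from two public data sets and computed anew; they share one pattern of bonds with it: a carbon-oxygen bond forms, a carbon-oxygen bond breaks, a carbon-carbon single bond becomes a double bond and a carbon-carbon double bond becomes a single bond. The class takes in which changing bonds share an atom and leaves out all else in a structure; in size the members go up to 10 non-hydrogen atoms.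

The reactant `[CH2:1]=[CH:6]/[C:8](=C/C)[O:3]C` is an open-chain diene with five carbons in its chain and a methoxy group. C1 is its terminal methylene, double-bonded to C6. C6 bears one hydrogen and is joined by a single bond to C8. C8 carries the methoxy oxygen O3 and a double bond to a carbon that bears one hydrogen and a methyl group. O3 bears a methyl group of its own. In the same step C1-C6 drops to a single bond and C6-C8 rises to a double bond. At the saddle point C1, C6, C8 and O3 form a ring of four atoms. The product `CC=[C:8]=[CH:6][CH2:1][O:3]C` is an allene: C8 is now its central carbon, with a double bond on each side and no substituent, and C1 is a methylene bearing the methoxy group.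

Geometries from B3LYP-D3(BJ)/def2-SVP; on them electronic energies in the gas phase, barriers from the minimum at the reactant end of the path. At M06-2X/def2-TZVP this step's barrier is 87.1 kcal/mol, at ωB97M-V/def2-TZVP 82.5 kcal/mol: a move by -4.6 kcal/mol. Of its class 302 steps are computed alike: for them that move has a median of -3.6 kcal/mol, and eight of ten lie between -4.7 kcal/mol and -2.9 kcal/mol: this step lies inside that span. For a next step of this class computed alike, add the class's median to its barrier at M06-2X/def2-TZVP and allow 1.1 kcal/mol either way for the barrier at ωB97M-V/def2-TZVP: it held in eight of ten or more of these steps. This step itself: 87.1 kcal/mol at M06-2X/def2-TZVP against 82.5 kcal/mol at ωB97M-V/def2-TZVP, 4.6 kcal/mol apart; with the median added 83.5 kcal/mol, 1.0 kcal/mol apart: within the allowance. The 302 steps counted include this step.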